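What sits on the reacting atoms of this step? Read it off the drawing: `CCS[C@H]1C[C@@H:7]2[N:4]=[N:6][C@@:3]1(C)[N:9]=[N:2]2>>CCS[C@H]1C[CH:7]=[N:4][N:6]=[C:3]1C.[N:2]#[N:9]`. C3 bears a methyl group and no hydrogen. C7 bears one hydrogen. Next to C3 in the ring stands a carbon with an ethylthio group, joined through sulfur, and that carbon also carries one hydrogen. Next to C7 stands a methylene group, and these two ring carbons are bonded to each other. One carbon therefore lies between the sulfur and C3.

As drawn, from left to right, this step is a retro-Diels-Alder loss of dinitrogen from the bicyclic adduct of an azine and an alkene.

What does the reactant look like as a whole? C3 and C7 are the two bridgeheads of a bicycle with eight ring atoms. Three bridges of two atoms each run between them: the nitrogen pair N4 and N6, the nitrogen pair N9 and N2, and the two carbons just described. Each bridgehead holds two nitrogens: C3 is bonded to N6 and N9, and C7 is bonded to N4 and N2. Both nitrogen bridges carry a double bond.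

Which bonds break? C3-N9 breaks, and N2-C7 breaks. These two single bonds tie the pair N9 and N2 to the bridgeheads. The two differ as drawn: C3-N9 ends on the carbon with the methyl group, and N2-C7 ends on the carbon with the hydrogen. With both gone, N9 and N2 leave as dinitrogen, and N9-N2, double in the reactant, is the triple bond of the small product.

What becomes of the other nitrogen bridge? N4-N6 drops to a single bond. C3-N6 rises to a double bond. C7-N4 rises to a double bond. No bond forms here between atoms that were unbonded in the reactant.

What is left is a ring of six atoms: C3, N6, N4, C7, the methylene carbon and the carbon bearing sulfur. The methyl group stays on C3, the hydrogen stays on C7, and the ethylthio group stays on its carbon. C3 and C7 are stereocentres in the reactant. Each carries a double bond in the product, and the carbon bearing sulfur is the one stereocentre left as drawn. One molecule goes in, and two come out.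

Counted from the minimum at the reactant end of the path, the energies are electronic, at B3LYP-D3(BJ)/def2-SVP in the gas phase; how far a bond has come is measured by the share made of its change in Wiberg bond order from end to end of the path. This step's barrier is 9.1 kcal/mol and its reaction energy -35.5 kcal/mol. The saddle point in numbers: C3-N9 1.83 Å (bond order 0.55) and N2-C7 1.79 Å (bond order 0.58). On the mean the two breaking bonds have come 42% of their way at the saddle point; the 376 steps of its class computed alike show a median of 39%, eight of ten between 36% and 42%: this step lies at the upper edge of that span, within a point of its end. Cut in two at their median reaction energy, -35.3 kcal/mol, these steps stand so: the more downhill half has its saddle points at a median of 38%, the other half at 39%: within a point of each other: in this class the two halves do not part; this step is of the more downhill half. Beside two other classes computed alike, from the most downhill on, each with its median reaction energy and the median of how far the bonds have come at its saddle points: this step's own class, 376 steps: -35.3 kcal/mol, 39%; 30 steps of the kind a gas-phase four-centre addition of a single alcohol molecule across the carbonyl group of a ketene: -10.6 kcal/mol, 49%; 125 steps of the kind a retro-Diels-Alder loss of an alkene from a bicyclooctadiene to an arene: -4.9 kcal/mol, 51%. In this step's class the bonds have come within 3 points of the class's median in eight of ten or more of the steps: so much to allow for on a next step of the class.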